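On seeing `C[N-:9][N+:6]#[C:8]c1ccc(F)cc1.C[C:7]#[C:1]Br>>C[n:9]1[n:6][c:8](-c2ccc(F)cc2)[c:1](Br)[c:7]1C`, the forecaster thought of a reactive dipole meeting an activated alkyne. As drawn, from left to right, this step is a 1,3-dipolar cycloaddition of a nitrile imine to an alkyne.

Which atoms take part? Partner A is `C[N-:9][N+:6]#[C:8]c1ccc(F)cc1`, which bears N6, C8 and N9, and partner B is `C[C:7]#[C:1]Br`, which bears C1 and C7. In partner A, N9 carries a methyl group and a negative formal charge, N6 stands in the middle with a positive formal charge, and a triple bond joins N6 to C8, which carries the fluorinated benzene ring. In partner B, a triple bond joins C1, which carries bromine, to C7, which carries a methyl group. In the product, N9, N6, C8, C1 and C7 make up a ring of five atoms. Two bonds form, C8-C1 and N9-C7. The bromine stays on C1, the methyl group stays on C7 and the benzene ring stays on C8.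

How should the two new bonds compare? The forecaster reasoned that the bromine on C1 would polarize the triple bond. It reasoned that C1 would then be the site most receptive to the carbon end of the dipole. The methyl group on C7 should push electron density toward C1 as well. From that polarization one would expect C8-C1 to stand at the shorter distance at the transition state and N9-C7 at the greater one.

Where along the path should the transition state lie? The forecaster reasoned that nothing breaks outright in this closure, so the step should run strongly downhill. It concluded that the transition state should be early. Both new bonds would still be long there.

How high should the barrier be? The forecaster judged that a reactive dipole and an activated, polarized alkyne would set its height. It guessed one figure for that barrier and one distance for each forming bond.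

What stands at the top of the path? The calculation locates a transition state with a single imaginary frequency of 341i cm-1. The path has a single stage. Of the stretching of the two forming bonds in the imaginary mode, C8-C1 makes up 67%.

How long is the new carbon-carbon link there? The ring of the product has C8-C1 at 1.43 Å at the product end of the path, while the optimised transition state has C8-C1 at 2.38 Å at the transition state. The forecast of 2.25 Å for C8-C1 was 0.13 Å too short, which counts as a hit.

And the carbon-nitrogen link across the ring? The same two structures have N9-C7 at 1.36 Å at the product end of the path and N9-C7 at 2.46 Å at the transition state. For this bond, the forecast of 2.45 Å for N9-C7 was 0.01 Å too short, which counts as a hit.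

Now the bonding itself. The bond orders are of Wiberg's kind, in the IAO basis and the charges are IAO charges, at B3LYP-D3(BJ)/def2-SVP. The bond order of C8-C1 at the transition state, 0.20, and that of N9-C7, 0.17, are about the same. Inside the partners, the same structure has a bond order of 1.45 for N6-N9 at the transition state, a bond order of 2.10 for C8-N6 and a bond order of 2.56 for C1-C7. How far have the new bonds come? C8-C1 has covered 16% of the way to its product bond order, and N9-C7 has covered 14% of the way to its product bond order. On average the two forming bonds stand at 15% of their change in bond order. At the transition state, C8-C1 and N9-C7 are about equally far along. On the position of the transition state along the path, the blind forecast that the transition state would be early holds: the saddle point is early.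

What about the energy of the step? What follows is electronic energy at ωB97M-V/def2-TZVP on geometries from B3LYP-D3(BJ)/def2-SVP in the gas phase, with each barrier counted from the separated molecules, wherever nothing else is named. From one side of the reaction to the other, the calculation arrives at a -117.2 kcal/mol reaction energy in electronic energy between the separate, relaxed molecules of the two sides at ωB97M-V/def2-TZVP//B3LYP-D3(BJ)/def2-SVP in the gas phase.

Which orbitals face each other across the smaller gap? Partner A has the HOMO of partner A at -5.9 eV at B3LYP-D3(BJ)/def2-SVP and the LUMO of partner A at -1.5 eV at B3LYP-D3(BJ)/def2-SVP. Partner B has the HOMO of partner B at -6.9 eV at B3LYP-D3(BJ)/def2-SVP and the LUMO of partner B at 0.3 eV at B3LYP-D3(BJ)/def2-SVP. The gap from the HOMO of partner B to the LUMO of partner A at B3LYP-D3(BJ)/def2-SVP, 5.4 eV, is smaller than the gap from the HOMO of partner A to the LUMO of partner B at B3LYP-D3(BJ)/def2-SVP, 6.2 eV.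

What is spent on reshaping the partners, and what comes back? The electronic distortion energy of partner A at B3LYP-D3(BJ)/def2-SVP in the gas phase, 9.8 kcal/mol, and that of partner B, 9.0 kcal/mol, are about the same. Set against that stands an electronic interaction energy of -13.2 kcal/mol between the two distorted partners at the transition state at B3LYP-D3(BJ)/def2-SVP in the gas phase. The 9.8 kcal/mol of electronic energy to distort partner A, the 9.0 kcal/mol of electronic energy to distort partner B and the electronic interaction energy of -13.2 kcal/mol between them add up to the barrier of 5.6 kcal/mol in electronic energy above the separated molecules at B3LYP-D3(BJ)/def2-SVP in the gas phase.

How high is the climb in the end? The step has a barrier of 9.2 kcal/mol in electronic energy above the separated molecules at ωB97M-V/def2-TZVP//B3LYP-D3(BJ)/def2-SVP in the gas phase. The blind forecast of 12.0 kcal/mol for the barrier in electronic energy above the separated molecules at ωB97M-V/def2-TZVP//B3LYP-D3(BJ)/def2-SVP in the gas phase was 2.8 kcal/mol too high.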